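Which bonds are new and which are gone in the step `Cl[C:6]#[N+:7][O-:5].C[C:9](C)=[N:1]CC#N>>C[C:9]1(C)[O:5][N:7]=[C:6](Cl)[N:1]1CC#N`?

On the left, `Cl[C:6]#[N+:7][O-:5]` has a chlorine atom on C6, which is joined by a triple bond to N7, and N7 carries O5. N7 bears a formal positive charge and O5 a formal negative one. Its partner `C[C:9](C)=[N:1]CC#N` has two methyl groups on C9, and N1, at the other end of the double bond, carries a methylene group that bears a cyano group. As drawn, from left to right, this step is a 1,3-dipolar cycloaddition of a nitrile oxide to an imine.

The right side holds one molecule, `C[C:9]1(C)[O:5][N:7]=[C:6](Cl)[N:1]1CC#N`, with a ring of five atoms. The nitrile oxide supplies three of these, C6, N7 and O5, and the imine supplies two, C9 and N1. Two bonds form. The new bond C6-N1 joins the carbon of the nitrile oxide to the nitrogen of the imine, and the new bond O5-C9 joins the oxygen of the nitrile oxide to the carbon of the imine. The drawing has no bond that breaks outright. The triple bond C6-N7 drops to a double bond, and the double bond N1-C9 drops to a single bond. C9 has three neighbours on the left and four on the right, and N1 has two on the left and three on the right. The formal charges on N7 and O5 are gone on the product side.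

Throughout this class two molecules become one; the geometries, the harmonic frequencies and the energies all come from one level, B3LYP-D3(BJ)/def2-SVP in the gas phase; both reaction energies are taken between the separate, relaxed molecules of the two sides, the reactant side's energy being taken off the product side's. This step has an electronic reaction energy of -50.4 kcal/mol; with zero-point energy it stands at -46.6 kcal/mol: a correction of +3.8 kcal/mol. Zero-point energy is what vibrations hold even at absolute zero; one molecule made from two has more vibrations than the two had together. Across all classes, over 22,029 computed steps in which two molecules become one (none larger than 28 non-hydrogen atoms), the median correction is +4.5 kcal/mol, four in five from +3.4 kcal/mol to +5.6 kcal/mol; so a step of no known class is estimated by its electronic reaction energy plus 4.5 kcal/mol, with 1.1 kcal/mol as the margin. That count is mostly of cycloadditions, though, and a whole class of any kind can lie outside its margin. Counting this class alone, 74 steps give a median correction of +4.1 kcal/mol, four in five between +3.5 kcal/mol and +5.0 kcal/mol; the step told here stands inside that range. With the class known, add 4.1 kcal/mol to a further step's electronic reaction energy to get the one with zero-point energy, with a margin of 0.9 kcal/mol (how far that range reaches from its median); it is the correction's spread that the margin measures: how accurate the reaction energy is at this level is another matter. Worked on this step, the rule by the count of molecules gives -45.9 kcal/mol; computed: -46.6 kcal/mol; 0.7 kcal/mol apart, inside the count's margin of 1.1 kcal/mol. Worked with the class's median, -50.4 kcal/mol plus 4.1 kcal/mol comes to -46.3 kcal/mol, 0.3 kcal/mol from the computed -46.6 kcal/mol, inside the class's margin of 0.9 kcal/mol; on this step the class's rule is the closer of the two.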